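`C[C:7]1=[N:8]N[C:3](=O)[N:1](N)C1`

Two bonds have to be made and one has to be broken: N1-C7 forms, C3-N8 forms, and N1-C3 breaks. The starting structure `C[C:7]1=[N:8]N[C:3](=O)[N:1](N)C1` is a six-membered ring. In it N1 carries an amino group and is bonded to the carbonyl carbon C3 and to a ring methylene group. That methylene group leads on to C7. C7 bears a methyl group and is drawn with a double bond to N8. N8 is joined to a ring nitrogen that carries one hydrogen, and this nitrogen is joined to C3. In the product `C[C:7]1([N:8]2N[C:3]2=O)C[N:1]1N` the six-membered ring is gone. N1, the methylene carbon and C7 make up a three-membered ring, while N8, its neighbouring nitrogen and C3 make up another, which keeps the carbonyl oxygen on C3. The two small rings are linked through C7-N8, which drops to a single bond. All of this belongs to one step, `C[C:7]1=[N:8]N[C:3](=O)[N:1](N)C1>>C[C:7]1([N:8]2N[C:3]2=O)C[N:1]1N`. At the saddle point the reacting atoms N1, C7, N8 and C3 form a ring of four atoms.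

How high is the barrier of such an exchange, and where does the product lie relative to the reactant? How much do both numbers move when the level of theory is changed while the geometries are kept? The saddle point and the minima on both sides were optimised at B3LYP-D3(BJ)/def2-SVP in the gas phase, and every other level is a single point on those geometries. As a convention, energies are given in electronic energy at B3LYP-D3(BJ)/def2-SVP in the gas phase, unless something else is named, and a barrier is counted from the minimum at the reactant end of the path. For the climb the calculation gives a 102.7 kcal/mol barrier in electronic energy above the minimum at the reactant end of the path at B3LYP-D3(BJ)/def2-SVP in the gas phase. For the change from reactant to product it gives a 78.5 kcal/mol reaction energy in electronic energy between the minima at the two ends of the path at B3LYP-D3(BJ)/def2-SVP in the gas phase.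

The nearest relative of this level is the one that leaves out the dispersion term. There the calculation gives a 102.9 kcal/mol barrier in electronic energy above the minimum at the reactant end of the path at B3LYP/def2-SVP//B3LYP-D3(BJ)/def2-SVP in the gas phase, and beside it stands a 77.8 kcal/mol reaction energy in electronic energy between the minima at the two ends of the path at B3LYP/def2-SVP//B3LYP-D3(BJ)/def2-SVP in the gas phase. As for the term itself, at B3LYP-D3(BJ)/def2-SVP, in electronic energy, the D3(BJ) dispersion term moves the barrier, counted from the minimum at the reactant end of the path, by 0.3 kcal/mol, which counts as about the same.

The next level changes both the functional and the basis set. Here the calculation gives a 95.1 kcal/mol barrier in electronic energy above the minimum at the reactant end of the path at M06-2X/def2-TZVP//B3LYP-D3(BJ)/def2-SVP in the gas phase, accompanied by a 69.6 kcal/mol reaction energy in electronic energy between the minima at the two ends of the path at M06-2X/def2-TZVP//B3LYP-D3(BJ)/def2-SVP in the gas phase. Against the level of the geometry, in electronic energy in the gas phase, the change from B3LYP-D3(BJ)/def2-SVP to M06-2X/def2-TZVP//B3LYP-D3(BJ)/def2-SVP lowers the barrier, counted from the minimum at the reactant end of the path, by 7.6 kcal/mol.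

The remaining level shares that basis set. With it the calculation gives a 95.3 kcal/mol barrier in electronic energy above the minimum at the reactant end of the path at ωB97M-V/def2-TZVP//B3LYP-D3(BJ)/def2-SVP in the gas phase, accompanied by a 71.2 kcal/mol reaction energy in electronic energy between the minima at the two ends of the path at ωB97M-V/def2-TZVP//B3LYP-D3(BJ)/def2-SVP in the gas phase. Against the level of the geometry, in electronic energy in the gas phase, the change from B3LYP-D3(BJ)/def2-SVP to ωB97M-V/def2-TZVP//B3LYP-D3(BJ)/def2-SVP lowers the barrier, counted from the minimum at the reactant end of the path, by 7.4 kcal/mol.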